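`C/[N:1]=[CH:7]/[CH:3]=[CH:4]\[O:8][C:2](=O)c1ccc(Br)cc1`

N1-C2 is the new bond to make and O8-C2 is the bond to break in `C/[N:1]=[CH:7]/[CH:3]=[CH:4]\[O:8][C:2](=O)c1ccc(Br)cc1>>C[N:1](/[CH:7]=[CH:3]\[CH:4]=[O:8])[C:2](=O)c1ccc(Br)cc1`. N1-C2 forms and O8-C2 breaks, so the acyl carbon C2 ends up on the nitrogen at the other end of the chain from the oxygen that holds it on the left side.

Take the left side atom by atom. N1 is an imine nitrogen that carries a methyl group and is double-bonded to C7. C7 is joined to C3, C3 is double-bonded to C4, and C4 carries O8, the oxygen of an enol ester whose carbonyl carbon is C2. C2 keeps its own carbonyl oxygen and its para-bromophenyl group on both sides of the arrow. Read along the chain, N1, C7, C3, C4 and O8 are five atoms in a row, with N1 and O8 at the two ends. As drawn, C7 and O8 stand cis on the C3-C4 double bond. One molecule goes in, one molecule comes out, and nothing from outside takes part.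

Once the acyl group has left O8, the chain has to rewrite its bonding. C4-O8 rises to a double bond, which gives an aldehyde, and C3-C4 drops to a single bond. C7-C3 rises to a double bond, and N1-C7 drops to a single bond. On the right side N1 is an amide nitrogen with three carbons on it: the methyl carbon, C7 and C2. N1 and C4 stand cis on the C7-C3 double bond, and neither side of the arrow carries a formal charge.

What does it cost to pass the acyl group along this chain?

Energies are electronic, at B3LYP-D3(BJ)/def2-SVP; the barrier is counted from the minimum at the reactant end of the path; each number in a solvent rests on single points at the gas-phase geometries and is set against the gas phase; 0.5 kcal/mol or less counts as about the same. For this transfer the calculation finds a barrier of 8.2 kcal/mol in the gas phase. In acetonitrile the conductor-like model lowers the barrier by 2.7 kcal/mol and SMD lowers it by 2.5 kcal/mol. In toluene the conductor-like model lowers the barrier by 1.4 kcal/mol and SMD lowers it by 1.2 kcal/mol. In the conductor-like model the barrier comes out 1.3 kcal/mol lower in acetonitrile than in toluene. By charge is meant the IAO charge. The labelled atoms are the nitrogen N1, the acyl carbon C2, the chain carbons C7, C3 and C4, and the oxygen O8: N1-C2 forms, O8-C2 breaks, C7-C3 and C4-O8 rise to double bonds, and N1-C7 and C3-C4 drop to single bonds. At the transition state the labelled atoms bear about as much charge, signs aside, as at the reactant end of the path. Of every 100 steps computed alike whose labelled atoms bear about as much charge, signs aside, at the transition state, acetonitrile in the conductor-like model lowers the barrier in 46, leaves it about the same in 36 and raises it in 18: this step is one of the 46 with the lower barrier; in SMD acetonitrile lowers this step's barrier.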